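The forecaster had the drawn structures in front of it, along with the bonds that change, the level of theory, the medium and the questions to answer. It had no number from the calculation: no energy, no length, no orbital. The reaction as drawn is `[N-:1]=[N+:5]=[O:7].Clc1cccc([C:4]#[CH:8])c1>>Clc1cccc(-[c:4]2[n:1][n:5][o:7][cH:8]2)c1`. As drawn, from left to right, this step is a 1,3-dipolar cycloaddition of nitrous oxide to an alkyne. Partner A is `[N-:1]=[N+:5]=[O:7]`, which bears N1, N5 and O7, and partner B is `[CH:8]#[C:4]c1cccc(Cl)c1`, which bears C4 and C8.

Reading the drawing takes a moment. Partner A is a chain of three atoms, with N1 joined to N5 and N5 joined to O7, and it has the negative formal charge on N1 and the positive one on N5. Partner B has its triple bond between C4 and C8. C4 is attached to the aryl ring, which has a chlorine atom in the meta position, and C8 is the terminal carbon with its hydrogen. Two bonds form, N1-C4 and O7-C8, and they close a ring of five atoms: C4, N1, N5, O7 and C8.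

From these structures, the forecaster reasoned that nitrous oxide was a feeble dipole. It thought the molecule poorly polarizable, with a large gap between its frontier orbitals. It judged the alkyne a poor partner as well, since only the aryl group could activate it. The forecaster expected the product to lose the strong multiple bonding of the dipole and to gain only modest stabilization. It expected a demanding step, and it guessed a figure for the barrier in enthalpy above the complex of the two partners. The forecaster pictured N1 as the softer end of the dipole and, probably mistakenly, as the more nucleophilic end, which in nitrous oxide is usually taken to be the oxygen, and it expected N1-C4 to be the shorter of the two forming bonds at the transition state. The forecaster thought oxygen small, hard and poorly polarizable, so O7-C8 should stay the longer of the two. It guessed a distance for each. The forecaster reasoned that a demanding step with a product not strongly exothermic should put the transition state at the centre of the path.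

Now to the optimised structures. The calculation locates the saddle point with a single imaginary frequency of 485i cm-1. The path has a single stage.

Take the end of the new ring that carries the aryl group. There the optimised structure has N1-C4 at 2.08 Å at the transition state. The forecast of 2.10 Å for N1-C4 proved 0.02 Å too long, which counts as a hit. Then, for the bond to the terminal carbon, the same structure has O7-C8 at 2.10 Å. The forecast of 2.25 Å for O7-C8 proved 0.15 Å too long, which counts as a hit. To judge those distances, set them beside the bonds of the ring at the end: N1-C4 at 1.38 Å at the product end of the path and O7-C8 at 1.33 Å.

A second ruler is the bond order. By bond order is meant the Wiberg bond order in the IAO basis, by charge the IAO charge, at B3LYP-D3(BJ)/def2-SVP. The forming bonds show a bond order of 0.30 for O7-C8 at the transition state and a bond order of 0.35 for N1-C4. The bonds already present in the partners show a bond order of 1.43 for O7-N5, a bond order of 2.14 for N5-N1 and a bond order of 2.42 for C8-C4. How far have the new bonds come from where they started? O7-C8 has made 25% of its change in bond order, and N1-C4 has made 29% of its change in bond order. The two forming bonds have made 27% of their change in bond order on average. The blind forecast that the transition state would be central does not hold: this is an early transition state.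

The motion at the saddle point can be read as well. Of the stretching of the two forming bonds in the imaginary mode, N1-C4 makes up 54%. On charge, partner A has taken up 0.08 e of charge at the transition state, and partner B has given up 0.08 e of charge at the transition state.

What remains is what all this costs. The level is ωB97M-V/def2-TZVP//B3LYP-D3(BJ)/def2-SVP in the gas phase, the energies are given in enthalpy and a barrier is counted from the complex of the two partners, unless something else is named. Among the frontier orbitals of the separate partners, the gap from the HOMO of partner A to the LUMO of partner B at B3LYP-D3(BJ)/def2-SVP, 8.0 eV, is larger than the gap from the HOMO of partner B to the LUMO of partner A at B3LYP-D3(BJ)/def2-SVP, 6.2 eV. The bill for reaching the saddle point can be split by partner: the 29.1 kcal/mol of electronic energy to distort partner A, the 11.1 kcal/mol of electronic energy to distort partner B and the electronic interaction energy of -15.6 kcal/mol between them add up to the barrier of 24.6 kcal/mol in electronic energy above the separated molecules at B3LYP-D3(BJ)/def2-SVP in the gas phase. Over the whole step, the calculation arrives at a reaction energy that comes to -41.2 kcal/mol between the minima at the two ends of the path, in enthalpy at ωB97M-V/def2-TZVP//B3LYP-D3(BJ)/def2-SVP in the gas phase. At this level, the step is more exothermic than the forecaster expected. For the hurdle itself, the calculation comes to a barrier of 31.4 kcal/mol above the complex of the two partners, in enthalpy at ωB97M-V/def2-TZVP//B3LYP-D3(BJ)/def2-SVP in the gas phase. The blind forecast of 30.0 kcal/mol for the barrier in enthalpy above the complex of the two partners at ωB97M-V/def2-TZVP//B3LYP-D3(BJ)/def2-SVP in the gas phase proved 1.4 kcal/mol too low, which counts as a hit.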